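`COC[C:5](/[CH:8]=[N:7]/C)=[CH:3]/[O:4][C:1](C)=O`

An acetyl group sits on O4 and a methyl group on N7 in the reaction as drawn, `COC[C:5](/[CH:8]=[N:7]/C)=[CH:3]/[O:4][C:1](C)=O>>COC/[C:5](=[CH:8]/[N:7](C)[C:1](C)=O)[CH:3]=[O:4]`. The step drawn here, read from left to right, is a 1,5-shift of an acyl group from oxygen to nitrogen. The reactant is an enol acetate that also carries an imine: C3 bears one hydrogen and O4, and its double bond runs to C5. C5 carries a methoxymethyl group and C8, and C8 bears one hydrogen and is doubly bonded to N7. C1 is the reacting carbon of the acetyl group: it holds a methyl group and a carbonyl oxygen, and it passes from O4 to N7. N7-C1 forms and O4-C1 breaks. Along the chain between the oxygen and the nitrogen, C3-O4 rises to a double bond, C5-C3 drops to a single bond, C8-C5 rises to a double bond, and N7-C8 drops to a single bond. The product has an aldehyde group at C3, attached to C5. N7 is now the nitrogen of an amide, with three carbons on it: the methyl carbon, C1 and C8. One level serves throughout, B3LYP-D3(BJ)/def2-SVP, and the energies are electronic; the zero of every barrier is the reactant at its lowest located minimum; no structure was relaxed in a solvent model: each such model acts on the gas-phase geometries as they are. This step has a barrier of 12.3 kcal/mol in the gas phase and one of 9.8 kcal/mol in a conductor-like polarizable continuum model of acetonitrile, and the shift is -2.5 kcal/mol. Across the 155 steps counted in this class, the shifts centre on a median of -1.8 kcal/mol, with eight of ten inside -2.9 kcal/mol to -0.5 kcal/mol; this step belongs to those counted and lies within that span. Should a further step of the class come up, the estimate of the barrier in the conductor-like model of acetonitrile is the value in the gas phase less 1.8 kcal/mol, in most cases within 1.3 kcal/mol (so far does the span reach from its median); the margin is as wide as the shift scatters in the class and says nothing of a model's accuracy; with 1.3 kcal/mol of margin on 1.8 kcal/mol, eight cases of ten share the sign of the shift, while its size runs from -2.9 kcal/mol to -0.5 kcal/mol. With this step's own numbers the rule reads 12.3 kcal/mol less 1.8 kcal/mol, or 10.5 kcal/mol; the calculation in the conductor-like model of acetonitrile gives 9.8 kcal/mol, so that 0.7 kcal/mol lies between the two, inside the margin; without the 1.8 kcal/mol of the rule the gap is 2.5 kcal/mol.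

How often such an estimate holds was counted on some computed cases of the class; for further cases it may hold less often.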